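`CC(=O)O/[CH:2]=[CH:4]/[CH:1]=[CH:3]/C.C/[CH:5]=[CH:9]\C=O`

We begin with the ring of six reacting atoms, C2, C4, C1, C3, C9 and C5, and we want it in front of us as drawn: `CC(=O)O/[CH:2]=[CH:4]/[CH:1]=[CH:3]/C.C/[CH:5]=[CH:9]\C=O>>CC(=O)O[C@H:2]1[CH:4]=[CH:1][C@@H:3](C)[C@@H:9](C=O)[C@H:5]1C`. As drawn, from left to right, this step is a Diels-Alder reaction. Partner A is `C/[CH:3]=[CH:1]/[CH:4]=[CH:2]/OC(C)=O`, which bears C1, C2, C3 and C4, and partner B is `C/[CH:5]=[CH:9]\C=O`, which bears C5 and C9.

Let us walk round the ring. In partner A, C2 and C4 share a double bond, C4 is joined to C1 by a single bond, and C1 and C3 share a double bond. In partner B, C9 and C5 share a double bond. Two bonds form: C3-C9 and C2-C5. C1-C4 gains double-bond character. C3-C1, C4-C2 and C9-C5 each drop to a single bond.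

Now the groups. C2 carries the acetoxy group and C3 a methyl group, while C5 carries a methyl group and C9 the formyl group. That leaves us with open questions. How long are the two new bonds at the saddle point? Does one come further than the other? Does the path stop at an intermediate? Which partner gives up electrons, and what does it cost to bend each one into shape?

We go to the saddle point. The calculation finds an endo structure, with the formyl group as reference, and a single imaginary frequency of 452i cm-1. Its ring has lengths of 2.39 Å for C3-C9 and 2.09 Å for C2-C5 at the transition state. For scale, the finished ring has C3-C9 at 1.56 Å at the product end of the path and C2-C5 at 1.56 Å.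

To say how far each bond has come, we need a measure: by bond order is meant the Wiberg bond order in the IAO basis, by charge the IAO charge, at B3LYP-D3(BJ)/def2-SVP. The two forming bonds stand at a bond order of 0.29 for C3-C9 at the transition state and a bond order of 0.44 for C2-C5. C3-C9 has made 29% of its change in bond order, and C2-C5 has made 45% of its change in bond order. At the transition state, C2-C5 is further along than C3-C9.

Where does that put the saddle point between the two ends? The two forming bonds have made 37% of their change in bond order on average at the transition state, and the transition state is early. Is there an intermediate to look for? The path has a single stage.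

Electrons next: which way do they move between the partners? Partner A has given up 0.12 e of charge at the transition state, and partner B has taken up 0.12 e of charge at the transition state.

Now we come to the height of the step. Unless something else is named, an energy here is an electronic energy at ωB97M-V/def2-TZVP on geometries from B3LYP-D3(BJ)/def2-SVP in the gas phase and a barrier is counted from the separated molecules. The calculation gives a 17.1 kcal/mol barrier in electronic energy above the separated molecules at ωB97M-V/def2-TZVP//B3LYP-D3(BJ)/def2-SVP in the gas phase.

What does the bending of the partners cost? The electronic distortion energy of partner A at B3LYP-D3(BJ)/def2-SVP in the gas phase, 21.3 kcal/mol, is larger than that of partner B, 11.8 kcal/mol. The 21.3 kcal/mol of electronic energy to distort partner A, the 11.8 kcal/mol of electronic energy to distort partner B and the electronic interaction energy of -22.1 kcal/mol between them add up to the barrier of 11.0 kcal/mol in electronic energy above the separated molecules at B3LYP-D3(BJ)/def2-SVP in the gas phase.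

Where does the step end? We arrive at a reaction energy that comes to -43.6 kcal/mol in electronic energy between the separate, relaxed molecules of the two sides at ωB97M-V/def2-TZVP//B3LYP-D3(BJ)/def2-SVP in the gas phase.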